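`CO[C:7]([O:5][C@@H:4](c1cccc(Cl)c1)[CH:2]=[CH2:8])=[CH2:6]>>CO[C:7](=[O:5])[CH2:6][CH2:8]/[CH:2]=[CH:4]\c1cccc(Cl)c1`

`CO[C:7]([O:5][C@@H:4](C1CC1)[CH:2]=[CH2:8])=[CH2:6]>>CO[C:7](=[O:5])[CH2:6][CH2:8]/[CH:2]=[CH:4]\C1CC1`

Taken from left to right as drawn, the one reaction is a Claisen-type [3,3]-sigmatropic rearrangement of an allyl vinyl or allyl aryl ether, sulfide or amine and so is the other.

The 3-chlorophenyl member and the cyclopropyl member share one skeleton, and each side of each reaction holds one molecule. On each left-hand side the methylene carbon C6 is double-bonded to C7, C7 carries a methoxy group and O5, O5 is joined to C4, and C4 is bonded to C2, which is double-bonded to the terminal methylene carbon C8. Each right-hand side is a methyl ester: O5 is the carbonyl oxygen on C7, C6 and C8 are two adjacent methylene groups, and the chain ends in a carbon-carbon double bond between C2 and C4.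

The new bond on the right-hand side is C6-C8, a single bond between the two methylene ends. The bond O5-C4 is lost. C7-O5 rises to a double bond, and C4-C2 rises to a double bond. C6-C7 drops to a single bond, and C2-C8 drops to a single bond.

The one group that is changed is the substituent on C4: a 3-chlorophenyl ring in the 3-chlorophenyl member, a cyclopropyl ring in the cyclopropyl member. On the left-hand side it sits on C4, the carbon that bears O5 and C2, directly on an atom whose bonds change. On the right-hand side it sits on that same atom, now a carbon of the double bond, with C2 standing between it and C8.

Gas phase and electronic energy are common to the four reaction energies; lower means more negative or less positive, and a lower member is named only where the two differ by more than 1.0 kcal/mol; a reaction energy is, for both members, the difference between the reactant and the product, each at its lowest located minimum, left-hand side subtracted from right-hand side; at neither level is a structure relaxed again: reactants and products stand as optimised at B3LYP-D3(BJ)/def2-SVP.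

The reaction energies at M06-2X/def2-TZVP are -33.9 kcal/mol (the 3-chlorophenyl member) and -34.6 kcal/mol (the cyclopropyl member); with a difference of 0.7 kcal/mol no lower member is named.

Taken at ωB97M-V/def2-TZVP, the reaction energy is -35.3 kcal/mol in the 3-chlorophenyl member's case and -36.5 kcal/mol in the cyclopropyl member's: a difference of 1.2 kcal/mol, and the cyclopropyl member lies lower.

The cyclopropyl member's reaction energy less the 3-chlorophenyl member's equals the energy of an exchange on paper, in which the cyclopropyl member's reaction runs forwards and the 3-chlorophenyl member's backwards.

On going from M06-2X/def2-TZVP to ωB97M-V/def2-TZVP the reaction energy of the 3-chlorophenyl member shifts by -1.4 kcal/mol, the one of the cyclopropyl member by -1.9 kcal/mol; the difference was -0.7 kcal/mol and becomes -1.2 kcal/mol: a change of 0.5 kcal/mol.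

From 1,490 reactions of this class 1,459 pairs were formed and counted: the median sizes are 2.6 kcal/mol for the shift of a reaction energy and 0.3 kcal/mol for the change of a difference; in eight pairs out of ten the change stays at 0.5 kcal/mol or less; a lower member is named at M06-2X/def2-TZVP in 1,037 pairs; at ωB97M-V/def2-TZVP that member stays lower in 982, gives way in none, and the call is too close in 55; this pair was itself counted.

Given a further pair from this class, the difference at ωB97M-V/def2-TZVP can be put equal to the one at M06-2X/def2-TZVP, a rule that is off by 0.5 kcal/mol or less eight times out of ten; in 982 of the 1,037 ranked pairs the lower member stays the same; the 0.3 kcal/mol of a difference compares with 2.6 kcal/mol for a reaction energy on its own: at least double; agreement between the two settings is counted; the accuracy of either level is a separate matter.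

For this pair the rule is off by 0.5 kcal/mol, a miss within the 0.5 kcal/mol that covers eight pairs in ten; at M06-2X/def2-TZVP no lower member can be named, while at ωB97M-V/def2-TZVP the cyclopropyl member lies lower.

How often such an estimate holds was counted on some computed cases of the class; for further cases it may hold less often.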